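`[CH2:4]=[CH:2][CH:7]=[CH2:1].COc1ccccc1[CH:3]=[O:5]`

Let us begin with what sits on the reacting atoms. The aldehyde carbon C3 carries a benzene ring, and that ring has a methoxy group on the carbon next to the point of attachment. O5 is the carbonyl oxygen of the same aldehyde. On the other partner, C4 and C1 are bare methylene ends of butadiene. We write the step on the board as `[CH2:4]=[CH:2][CH:7]=[CH2:1].COc1ccccc1[CH:3]=[O:5]>>COc1ccccc1[C@@H:3]1[CH2:4][CH:2]=[CH:7][CH2:1][O:5]1`.

As drawn, from left to right, this step is a hetero-Diels-Alder reaction of a diene with a heterodienophile.

Reading the drawing, C4-C3 forms and C1-O5 forms. C3-O5 drops to a single bond, C4-C2 and C7-C1 each drop to a single bond, and C2-C7 rises to a double bond. At the transition state the reacting atoms form a ring of six atoms, and the arrangement is endo.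

What might we ask of such a step from the structures alone? The forecaster reasoned that conjugation with the aryl ring stabilized the carbonyl and would have to be given up. It reasoned that the methoxy group pushed density onto the carbonyl and made C3 less electrophilic. Both effects should raise the barrier over that of a plain aldehyde. The forecaster judged an unactivated aldehyde and diene without a catalyst to lie near the high end of cycloaddition barriers. For the overall energy, the strong carbon-oxygen double bond should make the gain smaller than in an all-carbon cycloaddition. The lost conjugation with the ring was expected to trim that gain further. The product should still lie clearly downhill.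

Now we need a convention. Here the level is ωB97M-V/def2-TZVP//B3LYP-D3(BJ)/def2-SVP in the gas phase, energies are told in electronic energy and a barrier is measured from the separated molecules, save where something else is named.

The calculation puts the climb at a 24.8 kcal/mol barrier above the separated molecules, in electronic energy at ωB97M-V/def2-TZVP//B3LYP-D3(BJ)/def2-SVP in the gas phase. The blind forecast of 28.0 kcal/mol for the barrier in electronic energy above the separated molecules at ωB97M-V/def2-TZVP//B3LYP-D3(BJ)/def2-SVP in the gas phase lies 3.2 kcal/mol over the calculated value.

Let us walk through the kinds of energy. Next on the board comes a 26.9 kcal/mol barrier above the separated molecules, in electronic energy with zero-point energy at ωB97M-V/def2-TZVP//B3LYP-D3(BJ)/def2-SVP in the gas phase. Then we write a 25.8 kcal/mol barrier above the separated molecules, in enthalpy at ωB97M-V/def2-TZVP//B3LYP-D3(BJ)/def2-SVP in the gas phase. The free energy enters as a 39.8 kcal/mol barrier above the separated molecules, in free energy (harmonic, 1 atm) at ωB97M-V/def2-TZVP//B3LYP-D3(BJ)/def2-SVP in the gas phase.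

Grimme's treatment of low modes gives each vibration an entropy between that of a harmonic oscillator and that of a free rotor, the closer to the rotor the softer the vibration, while zero-point energy and enthalpy stay harmonic. With that treatment we have a 40.5 kcal/mol barrier above the separated molecules, in free energy (low modes after Grimme, 1 atm) at ωB97M-V/def2-TZVP//B3LYP-D3(BJ)/def2-SVP in the gas phase.

The standard state is the remaining item on our list. The harmonic treatment now gives a 37.9 kcal/mol barrier above the separated molecules, in free energy (harmonic, 1 M) at ωB97M-V/def2-TZVP//B3LYP-D3(BJ)/def2-SVP in the gas phase. Keeping Grimme's low modes, we arrive at a 38.6 kcal/mol barrier above the separated molecules, in free energy (low modes after Grimme, 1 M) at ωB97M-V/def2-TZVP//B3LYP-D3(BJ)/def2-SVP in the gas phase.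

From where do we count? The two partners can also start from the complex they form, and that zero gives a 26.9 kcal/mol barrier above the complex of the two partners, in electronic energy at ωB97M-V/def2-TZVP//B3LYP-D3(BJ)/def2-SVP in the gas phase. The same zero appears in the free-energy column as a 31.1 kcal/mol barrier above the complex of the two partners, in free energy (low modes after Grimme, 1 M) at ωB97M-V/def2-TZVP//B3LYP-D3(BJ)/def2-SVP in the gas phase.

How far apart do the two zeros lie? Counted from the complex of the two partners the barrier in electronic energy at B3LYP-D3(BJ)/def2-SVP in the gas phase is 3.3 kcal/mol higher than counted from the separated molecules. Keep basis-set superposition in mind: with a double-zeta basis, partners that sit close use each other's basis functions, so the complex and the saddle point both come out a few kcal/mol too low relative to the separated molecules.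

Now to where the step leads. The step has a reaction energy of -24.9 kcal/mol between the separate, relaxed molecules of the two sides, in electronic energy at ωB97M-V/def2-TZVP//B3LYP-D3(BJ)/def2-SVP in the gas phase. The blind forecast of -17.0 kcal/mol for the reaction energy in electronic energy between the separate, relaxed molecules of the two sides at ωB97M-V/def2-TZVP//B3LYP-D3(BJ)/def2-SVP in the gas phase lies 7.9 kcal/mol over the calculated value. The path has a reaction energy of -18.2 kcal/mol between the minima at the two ends of the path, in electronic energy at ωB97M-V/def2-TZVP//B3LYP-D3(BJ)/def2-SVP in the gas phase. The geometry level has a reaction energy of -15.4 kcal/mol between the minima at the two ends of the path, in electronic energy at B3LYP-D3(BJ)/def2-SVP in the gas phase.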